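`[CH3:8][OH:4].CCOC(C)(C)[CH:3]=[O:9]`

Let us put both aldehydes on the board and read them. Each has a formyl carbon, C3, double-bonded to O9 and carrying one hydrogen. Right beside C3 stands a quaternary carbon with two methyl groups and a third group, and that third group is the one thing we change: ethoxy in `CCOC(C)(C)[CH:3]=[O:9]`, 3-chlorophenyl in `CC(C)([CH:3]=[O:9])c1cccc(Cl)c1`. The partner in both reactions is methanol, `[CH3:8][OH:4]`. H8 goes from C8 to C3, and H4 goes from O4 to O9. So H8-C3 and H4-O9 form, and H8-C8 and O4-H4 break. C8-O4 rises to a double bond and C3-O9 drops to a single bond. The products are `C=O` and the matching alcohol, `CCOC(C)(C)[CH2:3][OH:9]` or `CC(C)([CH2:3][OH:9])c1cccc(Cl)c1`. The changed group sits on the neighbour of C3, and none of its atoms is in a bond that forms or breaks.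

What should that do to the barrier? The forecaster reasoned that the barrier would depend on how electrophilic C3 is. The forecaster expected the ethoxy oxygen to pull density from C3 through the sigma framework. It also expected the lone pairs of that oxygen to offer an electrostatic contact to H4. The 3-chlorophenyl group should withdraw density too, but its effect should be diluted by the quaternary carbon and the ring. The forecaster thought the meta chlorine would act by induction alone. The forecaster concluded that the ethoxy member should have the lower barrier, and it guessed a number for the gap.

Barriers are counted from the separated molecules; unless something else is named they are given in electronic energy, in the gas phase, at ωB97M-V/def2-TZVP//B3LYP-D3(BJ)/def2-SVP. First the direction: the blind forecast that the ethoxy member would have the lower barrier holds: the barrier in electronic energy above the separated molecules at ωB97M-V/def2-TZVP//B3LYP-D3(BJ)/def2-SVP in the gas phase for the 3-chlorophenyl member, 30.5 kcal/mol, is higher than that for the ethoxy member, 28.8 kcal/mol. As for the size, the blind forecast of 1.5 kcal/mol for the gap by which the ethoxy member would lie below the other, both barriers taken in electronic energy above the separated molecules at ωB97M-V/def2-TZVP//B3LYP-D3(BJ)/def2-SVP in the gas phase, came out 0.2 kcal/mol too small, which counts as a hit. Setting the pair side by side, the barrier in electronic energy above the separated molecules at ωB97M-V/def2-TZVP//B3LYP-D3(BJ)/def2-SVP in the gas phase of the ethoxy member lies 1.7 kcal/mol below that of the 3-chlorophenyl member.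

Now we turn to the transition states and take the bonds in turn. By bond order is meant the Wiberg bond order in the IAO basis, by charge the IAO charge, at B3LYP-D3(BJ)/def2-SVP. We begin with H8-C3, the new bond at the atom beside the changed group, then H8-C8, which gives up that hydrogen, then the pair at the oxygens, H4-O9 and O4-H4. H8-C3, H4-O9, H8-C8 and O4-H4 are about equally far along at the transition state of the ethoxy member. Over in the other reaction, H8-C3, H4-O9, H8-C8 and O4-H4 are about equally far along at the transition state of the 3-chlorophenyl member. Looking at both saddle points on the board, the two members are about the same in the mean share of their change in bond order that the four forming and breaking bonds have made, the charge on H8, the charge on C8, the charge on O4, the charge on H4, the charge on C3, the charge on O9 and the synchronicity, all at the transition state. On the position along the path, the transition state is central in both members.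

We go on to the end of the step, with the products apart, where the reaction energy in electronic energy between the separate, relaxed molecules of the two sides at ωB97M-V/def2-TZVP//B3LYP-D3(BJ)/def2-SVP in the gas phase for the 3-chlorophenyl member, 4.3 kcal/mol, is higher than that for the ethoxy member, 2.6 kcal/mol. One more pair of barriers goes on the board: the barrier in electronic energy above the separated molecules at B3LYP-D3(BJ)/def2-SVP in the gas phase for the ethoxy member, 19.5 kcal/mol, is lower than that for the 3-chlorophenyl member, 21.5 kcal/mol.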